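`C[C:3](C)(/[CH:7]=[CH:9]/C1CCCC1)[S:4][C:2]#[N:1]`

When I quote "the barrier" of this rearrangement, which number am I actually giving?

Begin with the ring of six atoms in which the bonds change, N1, C2, S4, C3, C7 and C9, in the reaction as drawn: `C[C:3](C)(/[CH:7]=[CH:9]/C1CCCC1)[S:4][C:2]#[N:1]>>C[C:3](C)=[CH:7][C@H:9](C1CCCC1)[N:1]=[C:2]=[S:4]`. As drawn, from left to right, this step is a [3,3]-sigmatropic rearrangement of an allylic cyanate or thiocyanate to an isocyanate or isothiocyanate.

Read the left side with care. S4 links C2, the carbon of the cyano group, to C3, which carries two methyl groups. C7 and C9 share a double bond, and C9 bears the cyclopentyl ring. Now read across the arrow. N1-C9 forms and S4-C3 breaks. C2-S4 rises to a double bond, C3-C7 rises to a double bond, and C7-C9 drops to a single bond. N1-C2 is a triple bond on the left and a double bond on the right.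

That leaves three things open. How high is the saddle point between these two structures? Does its height stay put when the kind of energy changes? And where does the step end, measured from where it began?

We need a convention before any height means anything: unless something else is named, an energy here is an electronic energy at ωB97M-V/def2-TZVP on geometries from B3LYP-D3(BJ)/def2-SVP in the gas phase and a barrier is counted from the reactant at its lowest located minimum. Starting from the bare electronic energy, the step has a barrier that comes to 22.0 kcal/mol above the reactant at its lowest located minimum, in electronic energy at ωB97M-V/def2-TZVP//B3LYP-D3(BJ)/def2-SVP in the gas phase. Next on the ladder comes a barrier that comes to 21.4 kcal/mol above the reactant at its lowest located minimum, in electronic energy with zero-point energy at ωB97M-V/def2-TZVP//B3LYP-D3(BJ)/def2-SVP in the gas phase. One rung on, the calculation places a barrier that comes to 21.2 kcal/mol above the reactant at its lowest located minimum, in enthalpy at ωB97M-V/def2-TZVP//B3LYP-D3(BJ)/def2-SVP in the gas phase.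

The free energy of activation is the free energy of the transition state minus that of the reactant, and it is the quantity that enters a rate expression. The harmonic treatment yields a barrier that comes to 21.1 kcal/mol above the reactant at its lowest located minimum, in free energy (harmonic, 1 atm) at ωB97M-V/def2-TZVP//B3LYP-D3(BJ)/def2-SVP in the gas phase. Treating the low modes differently, the calculation arrives at a barrier that comes to 21.2 kcal/mol above the reactant at its lowest located minimum, in free energy (low modes after Grimme, 1 atm) at ωB97M-V/def2-TZVP//B3LYP-D3(BJ)/def2-SVP in the gas phase. Then comes the standard state, which gives a barrier that comes to 21.1 kcal/mol above the reactant at its lowest located minimum, in free energy (harmonic, 1 M) at ωB97M-V/def2-TZVP//B3LYP-D3(BJ)/def2-SVP in the gas phase for the harmonic treatment. The low-mode treatment has a barrier that comes to 21.2 kcal/mol above the reactant at its lowest located minimum, in free energy (low modes after Grimme, 1 M) at ωB97M-V/def2-TZVP//B3LYP-D3(BJ)/def2-SVP in the gas phase.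

The same comparison can also be made at the level of the geometries. There, the barrier, counted from the reactant at its lowest located minimum, moves by 0.8 kcal/mol when free energy (low modes after Grimme, 1 atm) takes the place of electronic energy at B3LYP-D3(BJ)/def2-SVP in the gas phase: the two values count as about the same.

So you name the kind of energy, the zero, the level and the medium each time you quote the barrier. Last comes the far end of the path, the product `CC(C)=C[C@@H](N=C=S)C1CCCC1`. The step shows a reaction energy that comes to -4.5 kcal/mol between the minima at the two ends of the path, in electronic energy at ωB97M-V/def2-TZVP//B3LYP-D3(BJ)/def2-SVP in the gas phase. The same path shows a reaction energy that comes to -11.5 kcal/mol between the minima at the two ends of the path, in electronic energy at B3LYP-D3(BJ)/def2-SVP in the gas phase.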